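`CCC(=O)[C:2](=[O:8])[C@@H:5](C)[Si:6](C)(C)C>>CCC(=O)/[C:2]([O:8][Si:6](C)(C)C)=[CH:5]\C`

`C[C@H:5]([C:2](CC#N)=[O:8])[Si:6](C)(C)C>>C/[CH:5]=[C:2](\CC#N)[O:8][Si:6](C)(C)C`

The two reactions shown share their class: either one, taken from left to right as drawn, is a 1,3-shift of a silyl group from carbon to oxygen.

Same in both members: the ketone carbon C2, double-bonded to O8, has C5 as its neighbour, and C5 bears a methyl group, one hydrogen and the trimethylsilyl group with Si6 at its centre. That is each left-hand side, an alpha-silyl ketone. Each right-hand side is a silyl enol ether. Bond by bond, and identical for the two reactions: Si6-O8 forms, Si6-C5 breaks, C5-C2 rises to a double bond, and C2-O8 drops to a single bond. Note for later: C5 is a drawn stereocentre on the left and an alkene carbon on the right.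

Now the one group that differs. The propanoyl member has a propanoyl group on C2, which puts a second carbonyl carbon directly on C2. The cyanomethyl member has a cyanomethyl group on C2: a methylene carbon bonded to C2, with the cyano group on that methylene. On both sides of each reaction, the group stands on C2, one of the atoms whose bonds change, and none of the group's own bonds changes.

Only the kind of energy changes; level and medium stay B3LYP-D3(BJ)/def2-SVP and the gas phase; structures are not part of the comparison: reactants and products are those of B3LYP-D3(BJ)/def2-SVP, and so are the harmonic frequencies; reaction energies are ranked with their signs, the more negative being the lower, and not ranked at 1.0 kcal/mol or less apart; for both members the reaction energy is taken between the reactant and the product, each at its lowest located minimum, right-hand side less left-hand side; zero-point correction means adding, for each molecule, the energy that its harmonic vibrations keep at absolute zero.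

The reaction energies in electronic energy are -10.6 kcal/mol (the propanoyl member) and -9.4 kcal/mol (the cyanomethyl member): the propanoyl member is lower in reaction energy by 1.2 kcal/mol.

In the zero-point-corrected energy, -11.0 kcal/mol is computed as the reaction energy of the propanoyl member, -9.7 kcal/mol as that of the cyanomethyl member: a difference of 1.3 kcal/mol, and the propanoyl member lies lower.

The cyanomethyl member's reaction energy less the propanoyl member's equals the energy of an exchange on paper, in which the cyanomethyl member's reaction runs forwards and the propanoyl member's backwards.

From electronic energy to the zero-point-corrected energy, -0.4 kcal/mol is the shift of the propanoyl member's reaction energy and -0.3 kcal/mol that of the cyanomethyl member's; the difference was +1.2 kcal/mol and becomes +1.3 kcal/mol: a change of 0.1 kcal/mol.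

In this class, where 196 pairs of 185 reactions are counted, this change of the kind of energy shifts a reaction energy by 0.2 kcal/mol and the difference within a pair by 0.2 kcal/mol, median sizes; in eight pairs out of ten the difference changes by at most 0.4 kcal/mol; of 145 pairs with a lower member in electronic energy, that member is still the lower in the zero-point-corrected energy in 143, the other one in none, and the call is too close in 2; that count includes this pair.

In the case of one more pair from this class, the difference in the zero-point-corrected energy can be put equal to the one in electronic energy, a rule that is off by 0.4 kcal/mol or less eight times out of ten; the lower member stays the lower in 143 of 145 pairs that can be ranked; for a single reaction energy the median shift, 0.2 kcal/mol, is not above the 0.2 kcal/mol by which a difference changes; the counts compare one setting with the other and give no verdict on the harmonic treatment.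

Held against that rule, this pair's difference changes by 0.1 kcal/mol, within the rule's 0.4 kcal/mol; in electronic energy as in the zero-point-corrected energy, the lower reaction energy belongs to the propanoyl member.

How often such an estimate holds was counted on some computed cases of the class; for further cases it may hold less often.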